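`C[C:1](=[O:9])/[C:4](C)=[CH:3]/C`

The bonds to be made and broken are those between the labelled atoms C1, C3, C4 and O9 in `C[C:1](=[O:9])/[C:4](C)=[CH:3]/C>>C[C:1]1=[C:4](C)[CH:3](C)[O:9]1`. The steps classed with this one are steps that start from one molecule, taken from a public data set and computed anew; they share one pattern of bonds with it: a carbon-oxygen bond forms, a carbon-carbon single bond becomes a double bond, a carbon-carbon double bond becomes a single bond and a carbon-oxygen double bond becomes a single bond. Of a structure only the changing bonds, and which of them have an atom in common, decide on membership; 9 non-hydrogen atoms is the largest member's size. The reactant is an open-chain unsaturated ketone with six carbons and one oxygen. C1 is the carbonyl carbon: it carries O9 by a double bond, a methyl group, and a single bond to C4. C4 carries a methyl group of its own and is joined by a double bond to C3. C3, the other end of the alkene, carries one hydrogen and a methyl group. O9 is bonded to C1 alone. The atoms O9, C1, C4 and C3 thus make a chain of four with a double bond at each end and a single bond in the middle. One new bond is needed, C3-O9, and it joins the two ends of that chain. In the same step, C1-O9 drops to a single bond, C1-C4 rises to a double bond and C4-C3 drops to a single bond. The product holds a ring of one oxygen and three carbons, with O9 as an ether oxygen between C1 and C3, and C3 is now a saturated carbon bearing that oxygen. The geometries come from B3LYP-D3(BJ)/def2-SVP; the barriers, electronic energies in the gas phase, count from the minimum at the reactant end of the path. +0.6 kcal/mol: by so much this step's barrier moves from B3LYP/def2-SVP, 48.9 kcal/mol, to B3LYP-D3(BJ)/def2-SVP, 49.5 kcal/mol. Among the 123 steps of its class computed alike the median move is +0.3 kcal/mol; between -0.2 kcal/mol and +0.7 kcal/mol lie eight of ten: this step lies inside that span. A small median move, +0.3 kcal/mol: the allowance is what to mind; what carries over to a next step computed alike is the barrier at B3LYP/def2-SVP plus the class's median, with an allowance of 0.5 kcal/mol, as an estimate of the barrier at B3LYP-D3(BJ)/def2-SVP: in the class itself that held for eight of ten or more of the steps. This step's own barriers, 48.9 kcal/mol at B3LYP/def2-SVP and 49.5 kcal/mol at B3LYP-D3(BJ)/def2-SVP, differ by 0.6 kcal/mol; adding the median gives 49.2 kcal/mol and leaves 0.3 kcal/mol: within the allowance. This step belongs to the 123 steps counted.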